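In `C[C:2](C)([OH:7])[C:5](C)(C)[CH:6]=O>>C[C:2](C)=[C:5](C)C.O=[CH:6][OH:7]` the bond to be made is C6-O7, and the bonds to be broken are C5-C6 and C2-O7. The steps classed with this one are steps that start from one molecule, taken from two public data sets and computed anew; they share one pattern of bonds with it: a carbon-oxygen bond forms, a carbon-carbon bond breaks, a carbon-oxygen bond breaks and a carbon-carbon single bond becomes a double bond. Membership goes by the changing bonds and by which of them share an atom, not by what else the molecule bears; the largest member has 10 non-hydrogen atoms. The reactant `C[C:2](C)([OH:7])[C:5](C)(C)[CH:6]=O` is an open-chain hydroxy aldehyde with seven carbons and two oxygens. C2 is a tertiary alcohol carbon: it bears the hydroxyl oxygen O7, two methyl groups and C5. C5 is a quaternary carbon: it bears two methyl groups, C2 and the formyl carbon C6. C6 carries a doubly bonded oxygen and one hydrogen. The hydroxyl group and the formyl group stand on neighbouring carbons, and O7 is three bonds from C6 along the chain. At the saddle point the reacting atoms C2, C5, C6 and O7 form a ring of four atoms. The step delivers two molecules. In the alkene `C[C:2](C)=[C:5](C)C`, C2-C5 rises to a double bond, and each of these two carbons bears two methyl groups. In formic acid, `O=[CH:6][OH:7]`, C6 bears O7 with its hydrogen, the doubly bonded oxygen and one hydrogen. Both barriers are electronic energies in the gas phase, counted from the minimum at the reactant end of the path, on geometries from B3LYP-D3(BJ)/def2-SVP. Between B3LYP/def2-SVP and B3LYP-D3(BJ)/def2-SVP this step's barrier moves by +0.3 kcal/mol: from 49.1 kcal/mol to 49.4 kcal/mol. In its class, 343 steps computed alike, the same change comes to -0.1 kcal/mol in the median and to between -0.8 kcal/mol and +0.4 kcal/mol in eight of ten: this step lies inside that span. A small median move, -0.1 kcal/mol: the allowance is what to mind; take the barrier at B3LYP/def2-SVP of a next step computed alike and add the median of its class; the barrier at B3LYP-D3(BJ)/def2-SVP should lie within 0.7 kcal/mol of that: of the steps counted, eight of ten or more bear that out. Left as it stands, this step's 49.1 kcal/mol at B3LYP/def2-SVP lies 0.3 kcal/mol from its barrier at B3LYP-D3(BJ)/def2-SVP; once the median is added the distance is 0.4 kcal/mol (the sum: 49.0 kcal/mol): within the allowance; here the barrier at B3LYP/def2-SVP taken as it is lies nearer than the sum. The 343 steps counted include this step.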